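Student: In `[c:9]1cc(cc(c1N(C[CH:2]=[CH2:7])C(=O)c1ccc(cc1OC)Cl)OC(c1c(OC)cc(Cl)cc1)=O)C(F)(F)F>>FC(F)(c1cc(OC(=O)c2c(OC)cc(cc2)Cl)c2[c:9](c1)[CH2:7][CH:2]CN2C(c1c(OC)cc(Cl)cc1)=O)F`, which bonds change, and what does the calculation say about them?

Tutor: Begin with the drawn structures. C9 is the radical carbon of the aromatic ring, and its ring neighbour carries the nitrogen. That nitrogen bears a chloromethoxybenzoyl group and the allyl group, which reaches C2 through a methylene. C2 is double-bonded to C7, the terminal methylene. On the aromatic ring, an ester oxygen stands on the other side of the nitrogen-bearing carbon, and the trifluoromethyl group stands meta to C9.

As drawn, the step is a six-membered ring closure by an aryl radical onto an allyl group.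

Now compare the two sides. C7-C9 forms, and C7-C2 drops to a single bond. No bond breaks, and the drawn product has its unpaired electron on C2.

So how close are C7 and C9 at the saddle point, and how much has the alkene bond stretched? The optimised structure shows C7-C9 at 2.35 Å in the transition structure. The alkene bond shows C7-C2 measuring 1.32 Å at the start of the path and a C7-C2 distance of 1.34 Å at the transition state. The product shows C7-C9 measuring 1.51 Å at the end of the path and a C7-C2 distance of 1.49 Å at the product end of the path.

How high is the climb, and where does the step finish? For the energies, barriers count from the minimum at the start of the path, in gas-phase free energy (low modes after Grimme, at 298 K and 1 atm). A neural network potential named OrbMol v2 produced structures and energies. The calculation shows a barrier of 3.7 kcal/mol. The ring closure comes with a -38.9 kcal/mol reaction energy from the first minimum to the last. The path was traced from a single starting conformer. The potential aims to copy ωB97M-V/def2-TZVPD.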